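The starting molecule `CC(C)Oc1ccc(-[c:8]2[n:9][s:4][c:3](=O)[o:1]2)s1` holds a five-membered ring made of one oxygen, one sulfur, one nitrogen and two carbons. C8 bears a thiophene ring, which in turn carries an isopropoxy group, and its neighbours in the five-membered ring are N9 and O1. O1 is bonded to C3, the carbonyl carbon, and C3 is bonded to S4, which is bonded to N9. The step is drawn as `CC(C)Oc1ccc(-[c:8]2[n:9][s:4][c:3](=O)[o:1]2)s1>>CC(C)Oc1ccc([C:8]#[N+:9][S-:4])s1.O=[C:3]=[O:1]`. As drawn, from left to right, this step is a loss of carbon dioxide from a 1,3,4-oxathiazol-2-one to a nitrile sulfide. Two bonds break, C8-O1 and S4-C3. C3 leaves with its two oxygens as `O=C=O`, and C8, N9 and S4 remain on the thiophene ring as `CC(C)Oc1ccc([C:8]#[N+:9][S-:4])s1`, with C8-N9 drawn as a triple bond and a negative charge drawn on S4.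

The forecaster reasoned that a ring with a thiocarbonate-type unit has to be pulled apart and that the product dipole is a high-energy species. It expected the release of carbon dioxide and the emerging triple bond to lower the transition state relative to a plain ring opening. The forecaster thought that the thienyl group on C8 would conjugate with the forming nitrile sulfide and would stabilise both the transition state and the product. The forecaster judged the dipole unstable enough that even the formation of carbon dioxide would not compensate, and it expected the step to be uphill.

Turning to energies, unless something else is named, an energy here is an electronic energy at ωB97M-V/def2-TZVP on geometries from B3LYP-D3(BJ)/def2-SVP in the gas phase, and a barrier is counted from the reactant at its lowest located minimum. At the saddle point, the calculation gives a barrier of 40.0 kcal/mol in electronic energy above the reactant at its lowest located minimum at ωB97M-V/def2-TZVP//B3LYP-D3(BJ)/def2-SVP in the gas phase. The blind forecast of 31.0 kcal/mol for the barrier in electronic energy above the reactant at its lowest located minimum at ωB97M-V/def2-TZVP//B3LYP-D3(BJ)/def2-SVP in the gas phase came out 9.0 kcal/mol too low. The count can also begin elsewhere, and that start yields a barrier of 40.0 kcal/mol in electronic energy above the minimum at the reactant end of the path at ωB97M-V/def2-TZVP//B3LYP-D3(BJ)/def2-SVP in the gas phase.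

The level of theory is the next thing to vary. With the saddle point and the minima on both sides kept as optimised at B3LYP-D3(BJ)/def2-SVP, the barrier in electronic energy above the reactant at its lowest located minimum in the gas phase comes to 33.1 kcal/mol at B3LYP-D3(BJ)/def2-SVP, 37.3 kcal/mol at M06-2X/6-311+G(d,p), 40.9 kcal/mol at M06-2X/6-31G(d), 39.7 kcal/mol at ωB97X-D/def2-SVP and 40.0 kcal/mol at ωB97M-V/def2-TZVP. Each of these numbers can also be read as a shift against the level of the geometry. In electronic energy in the gas phase, the change from B3LYP-D3(BJ)/def2-SVP to M06-2X/6-311+G(d,p)//B3LYP-D3(BJ)/def2-SVP raises the barrier, counted from the reactant at its lowest located minimum, by 4.2 kcal/mol. Likewise, in electronic energy in the gas phase, the change from B3LYP-D3(BJ)/def2-SVP to M06-2X/6-31G(d)//B3LYP-D3(BJ)/def2-SVP raises the barrier, counted from the reactant at its lowest located minimum, by 7.8 kcal/mol. In the same way, in electronic energy in the gas phase, the change from B3LYP-D3(BJ)/def2-SVP to ωB97X-D/def2-SVP//B3LYP-D3(BJ)/def2-SVP raises the barrier, counted from the reactant at its lowest located minimum, by 6.6 kcal/mol.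

What remains is where the step leads. The path ends with a reaction energy in electronic energy between the minima at the two ends of the path at ωB97M-V/def2-TZVP//B3LYP-D3(BJ)/def2-SVP in the gas phase that comes to 17.7 kcal/mol. The calculation also has a reaction energy in electronic energy between the minima at the two ends of the path at B3LYP-D3(BJ)/def2-SVP in the gas phase that comes to 8.1 kcal/mol. The step comes with a reaction energy in electronic energy between the separate, relaxed molecules of the two sides at ωB97M-V/def2-TZVP//B3LYP-D3(BJ)/def2-SVP in the gas phase that comes to 22.0 kcal/mol. The blind forecast of 10.0 kcal/mol for the reaction energy in electronic energy between the separate, relaxed molecules of the two sides at ωB97M-V/def2-TZVP//B3LYP-D3(BJ)/def2-SVP in the gas phase came out 12.0 kcal/mol too low.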